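The structure to start from is `CC[C@@:2]1(c2cc(F)cc(F)c2)[CH2:5][C:1](=O)[O:7]1`, a four-membered ring built from C2, C5, C1 and O7. C2 is a quaternary ring carbon: besides its ring bonds to C5 and O7 it carries an ethyl group and a difluorophenyl group, whose two fluorines both stand meta to the point of attachment. C5, next to it, is a bare methylene with two hydrogens and no other substituent. C1 is a carbonyl carbon, joined in the ring to C5 and O7 and holding one oxygen outside the ring. O7 is the ring oxygen, the link between the carbonyl carbon and the substituted carbon, so the ring is a lactone. Every carbon substituent outside the ring sits on C2.

Cutting two opposite ring bonds splits the ring into two fragments of two ring atoms each, and there are two ways to do it. One way is `CC[C@@:2]1(c2cc(F)cc(F)c2)[CH2:5][C:1](=O)[O:7]1>>CC[C:2](c1cc(F)cc(F)c1)=[CH2:5].O=[C:1]=[O:7]`. Here C5-C1 and C2-O7 break, C5-C2 rises to a double bond in the alkene, and O7-C1 rises to a double bond in carbon dioxide. The other way is `CC[C@@:2]1(c2cc(F)cc(F)c2)[CH2:5][C:1](=O)[O:7]1>>CC[C:2](c1cc(F)cc(F)c1)=[O:7].O=[C:1]=[CH2:5]`. Here C5-C2 and O7-C1 break, C2-O7 rises to a double bond in the ketone, and C5-C1 rises to a double bond in the ketene. The two ring bonds that stay on one path are the two that are cut on the other.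

From these structures the forecaster reasoned that C2-O7 would stretch first on the carbon dioxide path. Positive character on C2 should find support from the ethyl group and the aryl ring. The forecaster thought that carbon dioxide and a conjugated alkene would give a large pull toward products. On the ketene path the first bond to stretch would be C5-C2, with no comparable polar support. Ketene was thought to be a far less stable fragment than carbon dioxide. The forecaster expected that the loss of carbon dioxide path would have the lower barrier. It also guessed a size for the gap between the two barriers.

What follows is electronic energy at ωB97M-V/def2-TZVP on geometries from B3LYP-D3(BJ)/def2-SVP in the gas phase wherever nothing else is named, with each barrier counted from the reactant at its lowest located minimum. On the ordering of the two paths, the blind forecast that the loss of carbon dioxide path would have the lower barrier holds: the barrier in electronic energy above the reactant at its lowest located minimum at ωB97M-V/def2-TZVP//B3LYP-D3(BJ)/def2-SVP in the gas phase on the loss of carbon dioxide path, 40.2 kcal/mol, is lower than that on the loss of a ketene path, 55.7 kcal/mol. The blind forecast of 12.0 kcal/mol for the gap by which the loss of carbon dioxide path would lie below the other, both barriers taken in electronic energy above the reactant at its lowest located minimum at ωB97M-V/def2-TZVP//B3LYP-D3(BJ)/def2-SVP in the gas phase, came out 3.5 kcal/mol too small.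

By bond order is meant the Wiberg bond order in the IAO basis, at B3LYP-D3(BJ)/def2-SVP. How far have the breaking bonds gone at each transition state? Take the loss of carbon dioxide path first. C5-C1 stands at 34% of its change in bond order at the transition state of the loss of carbon dioxide path, and C2-O7 stands at 82% of its change in bond order. C2-O7 is further along than C5-C1 at the transition state of the loss of carbon dioxide path. The same saddle point has a synchronicity of 0.59 at the transition state of the loss of carbon dioxide path.

The other branch of the fork puts the same question to C5-C2 and O7-C1. C5-C2 stands at 71% of its change in bond order at the transition state of the loss of a ketene path, and O7-C1 stands at 44% of its change in bond order. At the transition state of the loss of a ketene path, O7-C1 is less advanced than C5-C2. This saddle point has a synchronicity of 0.77 at the transition state of the loss of a ketene path.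

What do the two sets of products look like against the reactant? For the overall change, the reaction energy in electronic energy between the separate, relaxed molecules of the two sides at ωB97M-V/def2-TZVP//B3LYP-D3(BJ)/def2-SVP in the gas phase on the loss of carbon dioxide path, -6.5 kcal/mol, is lower than that on the loss of a ketene path, 27.8 kcal/mol.

Now the two barriers from their common zero. The barrier in electronic energy above the reactant at its lowest located minimum at ωB97M-V/def2-TZVP//B3LYP-D3(BJ)/def2-SVP in the gas phase of the loss of carbon dioxide path lies 15.5 kcal/mol below that of the loss of a ketene path. On these barriers, the loss of carbon dioxide path is favoured over the loss of a ketene path, of the paths computed.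

What sets the two transition states apart? The mean share of their change in bond order that the two breaking bonds have made at the transition state of the loss of a ketene path, 58%, and that at the transition state of the loss of carbon dioxide path, 58%, are about the same. On the place along the path, the transition state is central in both paths. As for the balance between the two breaking bonds, the synchronicity at the transition state of the loss of carbon dioxide path, 0.59, is smaller than that at the transition state of the loss of a ketene path, 0.77.

A second pair of barriers stands beside the first: the barrier in electronic energy above the reactant at its lowest located minimum at B3LYP-D3(BJ)/def2-SVP in the gas phase on the loss of a ketene path, 49.1 kcal/mol, is higher than that on the loss of carbon dioxide path, 34.0 kcal/mol.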